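I start at the reactant end of the path, with every bond still as drawn on the left-hand side and two separate molecules to look at. The step as drawn is `C[CH:9]=[C:6]=O.CC(C)(C)C[CH:8]=[O:5]>>CC(C)(C)C[C@H:8]1[C@H:9](C)[C:6](=O)[O:5]1`. As drawn, from left to right, this step is a [2+2] cycloaddition of a ketene with a carbonyl compound to a beta-lactone.

Take the ketene partner. C9 is doubly bonded to C6, and C6 is doubly bonded to an oxygen that carries no label. C9 bears one hydrogen and one methyl group. C6 bears nothing beyond those two double bonds, one to C9 and one to that oxygen.

Now the aldehyde partner. C8 is doubly bonded to O5 and bears one hydrogen and a methylene group. That methylene group carries a tert-butyl group, which puts the tert-butyl group one carbon away from C8. O5 bears nothing besides its double bond to C8.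

Two bonds form in this step. C9-C8 is a new bond between the methyl-bearing carbon of the ketene and the aldehyde carbon. C6-O5 is a new bond between the carbonyl carbon of the ketene and the aldehyde oxygen. Nothing breaks outright, and every atom of both partners ends up in the product. C9-C6 drops to a single bond, and C8-O5 drops to a single bond. The double bond from C6 to the unlabelled oxygen stays as it is drawn on the left.

Walk round the product and the connections close on themselves: C8 to C9, C9 to C6, C6 to O5, and O5 back to C8. That gives a four-membered ring holding three carbons and one oxygen, with the unlabelled oxygen still doubly bonded to C6, so the ring is a cyclic ester. C9 now has four different neighbours: hydrogen, the methyl group, C6 and C8. C8 also has four different neighbours: hydrogen, the methylene group, C9 and O5. The product is drawn with a defined configuration at both of these carbons, which stand next to each other in the ring, each with its own hydrogen and its own carbon group.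

Energies are electronic, at B3LYP-D3(BJ)/def2-SVP in the gas phase, counted from the complex of the two partners; how far a bond has come means the share made of its change in Wiberg bond order between the path's two ends. 24.3 kcal/mol is the barrier, -27.9 kcal/mol the reaction energy. The saddle point in numbers: C9-C8 2.46 Å (bond order 0.29) and C6-O5 1.66 Å (bond order 0.55). 41%: so far, on the mean, the two forming bonds have come at the saddle point; over 342 steps of the class, computed alike, the median is 34%, and the middle eight tenths run from 29% to 41%: this step lies at the upper edge of that span, within a point of its end. Up to a reaction energy of -30.7 kcal/mol, their median, these steps make up the more downhill half, with saddle points at a median of 32%; the other half at 36%: 4 points apart, the more downhill half the less far along, but step by step the tie is weak (a correlation of +0.33 between reaction energy and progress; under +0.50): in this class the two halves do not part clearly; this step is of the less downhill half. From class to class: of the 87 classes computed alike, the third whose median reaction energies are the most downhill (-107.9 kcal/mol to -31.5 kcal/mol) has its classes' saddle points at a median of 27%, the middle third 39%, the third at the uphill end (-9.5 kcal/mol to +39.7 kcal/mol) 51%; this step's class, at -30.7 kcal/mol, is of the middle third; for related steps textbooks know this direction, the more downhill the earlier the saddle point, as the Hammond postulate. On a next step of this step's class allow for 7 points to either side of the class's median: eight of ten or more of its steps lie within that.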